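Start with the groups around the reacting atoms in `CO[C:2]([O:5][CH2:7][C:1](C)=[CH2:4])=[S:6]>>CO[C:2](=[O:5])[S:6][CH2:4][C:1](C)=[CH2:7]`. As drawn, from left to right, this step is a concerted [3,3] rearrangement of an O-allylic thiono compound to the S-allylic thiolo compound. C2 carries a methoxy group, a double bond to S6 and a single bond to O5. O5 is bonded to the methylene carbon C7, and C7 to C1, which bears a methyl group and a double bond to the terminal methylene carbon C4. In the step, S6-C4 forms and O5-C7 breaks. C2-O5 rises to a double bond and S6-C2 drops to a single bond, while C7-C1 rises to a double bond and C1-C4 drops to a single bond. At the saddle point the reacting atoms form a ring of six atoms, in a chair shape. New in the product is sulfur bridging C2 and C4, with C7 as the terminal methylene carbon. The geometries come from B3LYP-D3(BJ)/def2-SVP; the barriers, electronic energies in the gas phase, count from the reactant at its lowest located minimum. This step's barrier reads 27.1 kcal/mol at B3LYP-D3(BJ)/def2-SVP and 25.8 kcal/mol at B3LYP-D3(BJ)/def2-TZVP, a move by -1.3 kcal/mol. Over 201 steps of the class, computed alike, that change has a median of -1.4 kcal/mol; its middle eight tenths run from -2.1 kcal/mol to -0.8 kcal/mol: this step lies inside that span. To estimate the barrier at B3LYP-D3(BJ)/def2-TZVP of a next step computed alike, take its barrier at B3LYP-D3(BJ)/def2-SVP, add the median of the class and keep 0.7 kcal/mol as allowance; eight of ten or more of the counted steps lay inside. On this step itself the barrier at B3LYP-D3(BJ)/def2-SVP lies 1.3 kcal/mol from the one at B3LYP-D3(BJ)/def2-TZVP; the median added brings it to 25.7 kcal/mol, 0.1 kcal/mol away: within the allowance. The 201 steps counted do not include this step.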